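How far along its path does the saddle point of this step lie, and where does that stand among the steps of its class?

In the nitrile oxide `[CH:8]#[N+:9][O-:4]`, C8 carries one hydrogen and is joined to N9 by a triple bond. N9 carries the formal positive charge and links C8 to O4, which carries the formal negative charge and bears nothing else. In the thiocarbonyl compound `c1coc([CH:2]=[S:6])n1`, C2 carries one hydrogen, the doubly bonded sulfur S6 and an oxazole ring of five atoms. That ring is joined to C2 through the ring carbon that stands between the ring oxygen and the ring nitrogen, so each of these two ring atoms sits two bonds from C2. S6 bears nothing beyond C2. The oxazole ring is the one group other than hydrogen on any reacting atom of the two molecules.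

The reaction as drawn is `[CH:8]#[N+:9][O-:4].c1coc([CH:2]=[S:6])n1>>c1coc([C@@H:2]2[O:4][N:9]=[CH:8][S:6]2)n1`.

As drawn, from left to right, this step is a 1,3-dipolar cycloaddition of a nitrile oxide to a thiocarbonyl group.

Read from left to right, the chain of three atoms C8, N9, O4 takes up the pair C2, S6 across its two ends. S6 goes to C8 and O4 goes to C2. Two bonds form: C8-S6 and O4-C2. C8-N9 drops to a double bond and S6-C2 drops to a single bond. N9 and O4 stay joined, drawn with a single line on each side of the arrow, and no bond breaks in the drawing. The formal charges on N9 and O4 are gone in the product `c1coc([C@@H:2]2[O:4][N:9]=[CH:8][S:6]2)n1`. Its new ring holds five atoms, in the sequence C2, O4, N9, C8, S6. C8 keeps its hydrogen and now stands between N9 and S6. C2 keeps its hydrogen and the oxazole ring, which stays as drawn outside the new ring, and C2 is now a stereocentre bonded to both O4 and S6. The atoms to watch along the path are therefore the two pairs C8, S6 and O4, C2. How far have C8-S6 and O4-C2 come at the saddle point?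

At B3LYP-D3(BJ)/def2-SVP in the gas phase: electronic energies, counted from the complex of the two partners; a bond's progress is the share made of its change in Wiberg bond order between the path's two ends. The barrier comes to 6.3 kcal/mol, the reaction energy to -28.9 kcal/mol. At the saddle point C8-S6 measures 2.36 Å (bond order 0.32) and O4-C2 measures 2.51 Å (bond order 0.16). There the two forming bonds have come 24% of their way on the mean; in its class, 64 steps computed alike, the median is 23% and eight of ten lie between 18% and 24%: this step lies at the upper edge of that span, within a point of its end. Of these steps the half with a reaction energy of -35.4 kcal/mol or under has its saddle points at a median of 20%, the other half at 24%: in this class the bonds have come less far at the saddle points of the more downhill steps; this step is of the less downhill half. Beside two other classes computed alike, from the most downhill on, each with its median reaction energy and the median of how far the bonds have come at its saddle points: this step's own class, 64 steps: -35.4 kcal/mol, 23%; 45 steps of the kind a gas-phase addition of the O-H bond of a single water or alcohol molecule across a carbonyl oxide: -31.3 kcal/mol, 27%; 36 steps of the kind a [2+2] cycloreversion of a beta-lactam to an alkene and an isocyanate: +13.8 kcal/mol, 66%. On a next step of this step's class allow for 5 points to either side of the class's median: eight of ten or more of its steps lie within that; less far the more downhill that next step is. This step's reaction energy is better taken from ωB97M-V/def2-TZVP, which on the same geometries gives -39.7 kcal/mol. At ωB97M-V/def2-TZVP the median reaction energy for this step's class would be about -45 kcal/mol in place of -35.4 kcal/mol.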